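`COC(=O)CC[S:9]C.C[CH:7](C)[Br:5]`

I start with the atoms that matter. S9 carries a methyl group and a two-carbon chain. That chain ends in a methyl ester. C7 carries two methyl groups, one hydrogen and Br5. Here is the step as drawn: `COC(=O)CC[S:9]C.C[CH:7](C)[Br:5]>>COC(=O)CC[S@+:9](C)[CH:7](C)C.[Br-:5]`. The step drawn here, read from left to right, is a bimolecular alkylation of a sulfide by an alkyl halide to a sulfonium salt.

Two neutral molecules stand on the left. A sulfonium cation and a bromide anion stand on the right. Two bonds change: S9-C7 forms and C7-Br5 breaks.

How high is the climb? Before any number, I take the forecaster's reasoning. The forecaster reasoned that sulfur would be a good nucleophile toward saturated carbon. The forecaster judged that the ester group would exert at most a mild pull on S9. The two methyl groups on C7 should make the backside approach harder than at a primary bromide. Bromide should be a good leaving group. The forecaster concluded that the barrier would be typical of a neutral sulfide meeting a secondary bromide in a polar medium.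

And the end of the step? The forecaster reasoned that making two ions from neutral molecules would cost energy with no medium around them. It thought the polar continuum would pay back nearly all of that cost. A secondary alkyl group on sulfur was expected to add a further charge on the balance. The forecaster concluded that the step would be mildly endothermic.

Now I need energies, so I fix the convention. The level is ωB97M-V/def2-TZVP//B3LYP-D3(BJ)/ma-def2-SVP (with p functions on hydrogen) in a conductor-like polarizable continuum model of acetonitrile and the energies are given in electronic energy, unless something else is named; a barrier is counted from the separated molecules; the geometries were optimised in that medium too. The calculation finds a barrier in electronic energy above the separated molecules at ωB97M-V/def2-TZVP//B3LYP-D3(BJ)/ma-def2-SVP (with p functions on hydrogen) in a conductor-like polarizable continuum model of acetonitrile that comes to 19.8 kcal/mol. The blind forecast of 24.0 kcal/mol for the barrier in electronic energy above the separated molecules at ωB97M-V/def2-TZVP//B3LYP-D3(BJ)/ma-def2-SVP (with p functions on hydrogen) in a conductor-like polarizable continuum model of acetonitrile lies 4.2 kcal/mol over the calculated value.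

That settles my first zero. I move on to the second. Two partners can meet before they react. The complex they form is the minimum at the reactant end of the path. For that zero I get a barrier in electronic energy above the complex of the two partners at ωB97M-V/def2-TZVP//B3LYP-D3(BJ)/ma-def2-SVP (with p functions on hydrogen) in a conductor-like polarizable continuum model of acetonitrile that comes to 22.6 kcal/mol.

I want the distance between the two zeros as well. I take it at the level of the geometries. Counted from the complex of the two partners the barrier in electronic energy at B3LYP-D3(BJ)/ma-def2-SVP (with p functions on hydrogen) in a conductor-like polarizable continuum model of acetonitrile is 3.9 kcal/mol higher than counted from the separated molecules. The depth of the complex is no sharp number here: in a double-zeta basis close partners borrow each other's basis functions, and that lowers both the complex and the transition state by a few kcal/mol against the separated molecules.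

Next I keep the structures fixed. Only the method changes now. On the geometries optimised at B3LYP-D3(BJ)/ma-def2-SVP (with p functions on hydrogen), the saddle point's and those of the minima on both sides, the barrier in electronic energy above the separated molecules in a conductor-like polarizable continuum model of acetonitrile comes to 12.5 kcal/mol at B3LYP-D3(BJ)/ma-def2-SVP (with p functions on hydrogen), 13.6 kcal/mol at B3LYP-D3(BJ)/def2-TZVP, 20.3 kcal/mol at ωB97X-D/def2-TZVP and 19.8 kcal/mol at ωB97M-V/def2-TZVP.

Last comes the place where the step leads. The step has a reaction energy in electronic energy between the separate, relaxed molecules of the two sides at ωB97M-V/def2-TZVP//B3LYP-D3(BJ)/ma-def2-SVP (with p functions on hydrogen) in a conductor-like polarizable continuum model of acetonitrile that comes to -6.1 kcal/mol. Its path has a reaction energy in electronic energy between the minima at the two ends of the path at ωB97M-V/def2-TZVP//B3LYP-D3(BJ)/ma-def2-SVP (with p functions on hydrogen) in a conductor-like polarizable continuum model of acetonitrile that comes to -9.2 kcal/mol. The same path shows a reaction energy in electronic energy between the minima at the two ends of the path at B3LYP-D3(BJ)/ma-def2-SVP (with p functions on hydrogen) in a conductor-like polarizable continuum model of acetonitrile that comes to -9.2 kcal/mol. As for the energy balance, the blind forecast of 4.0 kcal/mol for the reaction energy in electronic energy between the separate, relaxed molecules of the two sides at ωB97M-V/def2-TZVP//B3LYP-D3(BJ)/ma-def2-SVP (with p functions on hydrogen) in a conductor-like polarizable continuum model of acetonitrile lies 10.1 kcal/mol over the calculated value.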